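The acetyl(methyl)amino member: `[CH:9]#[N+:4][CH2-:1].CC(=O)N(C)[C:6](C)=[CH2:7]>>CC(=O)N(C)[C@@:6]1(C)[CH2:1][N:4]=[CH:9][CH2:7]1`. The formyl member: `[CH:9]#[N+:4][CH2-:1].C[C:6](C=O)=[CH2:7]>>C[C@:6]1(C=O)[CH2:1][N:4]=[CH:9][CH2:7]1`. Read from left to right, both reactions drawn here are of one class: each is a 1,3-dipolar cycloaddition of a nitrile ylide to an alkene.

Both reactions share the same ylide and the same alkene core. The ylide is a three-atom chain: C9, a terminal carbon bearing one hydrogen, is triple-bonded to N4, which carries the formal positive charge, and N4 is singly bonded to C1, a methylene carbon with the formal negative charge. In each alkene partner a terminal methylene carbon, C7, is double-bonded to C6, and C6 also bears a methyl group. Two bonds form in both reactions, C9-C7 and C1-C6, and C7-C6 drops to a single bond. The triple bond of the ylide is drawn as a double bond in the product, and no bond breaks as drawn. Each product is a neutral five-membered cyclic imine. Its ring runs from C6 through C1, N4, C9 and C7 back to C6. The one group changed sits directly on C6, itself a reacting atom. In the acetyl(methyl)amino member, C6 is bonded to the nitrogen of that group, which also carries a methyl group and an acetyl group. In the formyl member, C6 is bonded to the carbon of the formyl group. In each product that group and the methyl group remain on C6, now a stereocentre.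

No structure is optimised anew for either level: the geometries are those of B3LYP-D3(BJ)/def2-SVP; the numbers compared are electronic energies in the gas phase; gaps of 1.0 kcal/mol or less are left uncalled; both members' barriers are counted from the separated molecules. At M06-2X/def2-TZVP one finds a barrier of 10.8 kcal/mol for the acetyl(methyl)amino member and of 2.4 kcal/mol for the formyl member; between the two lies a gap of 8.4 kcal/mol, the formyl member being the lower. The acetyl(methyl)amino member's barrier stands at 11.0 kcal/mol and the formyl member's at 2.7 kcal/mol at ωB97M-V/def2-TZVP: the two lie 8.3 kcal/mol apart, and the formyl member has the lower barrier. The acetyl(methyl)amino member's barrier moves by +0.2 kcal/mol from M06-2X/def2-TZVP to ωB97M-V/def2-TZVP, the formyl member's by +0.3 kcal/mol; the gap between the two, counted as the formyl member's barrier less the acetyl(methyl)amino member's, changes from -8.4 kcal/mol to -8.3 kcal/mol, by 0.1 kcal/mol. With 72 pairs of 93 reactions of this class counted, by size, the median move is 0.3 kcal/mol for a barrier and 0.2 kcal/mol for a gap, and eight gaps of ten move by 0.4 kcal/mol or less; counted over the 62 pairs whose gap is called at M06-2X/def2-TZVP: the same order at ωB97M-V/def2-TZVP in 59, the other order in none, too close to call in 3; this pair is one of those counted. Turning to a further pair of the class, the gap at ωB97M-V/def2-TZVP is estimated as the gap at M06-2X/def2-TZVP, plus or minus 0.4 kcal/mol in eight cases of ten; against a gap's 0.2 kcal/mol, a barrier's own median move is 0.3 kcal/mol: more, but not twice as much; what is counted is how the change of level carries through a pair, not the error of either level. Worked on this pair: a move of 0.1 kcal/mol, within the 0.4 kcal/mol that eight of ten keep; the order of the two holds, with the formyl member the lower at M06-2X/def2-TZVP as at ωB97M-V/def2-TZVP.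

How often such an estimate holds was counted on some computed cases of the class; for further cases it may hold less often.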